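What could the forecaster see? It saw the structures, the bonds that change, the level and the medium. It saw no number from any calculation. I start from the same drawing. Partner A is `[H][H]`, which bears Ha and Hb, and partner B is `[CH2:3]=[CH:5]/[N:9]=[CH:7]/C`, which bears C3, C5, C7 and N9. In partner B, C7 carries a methyl group and one hydrogen, and it is double-bonded to N9. N9 is joined to C5, and C5 is double-bonded to the terminal methylene carbon C3. Partner A is a bare pair of hydrogen atoms. Ha-Hb must break. C3-Hb and C7-Ha form, one at each end of the chain. C7-N9 drops to a single bond, C5-N9 rises to a double bond and C3-C5 drops to a single bond. In the product C3 is a methyl carbon on C5, and C7 is a methylene carbon joined to N9 by a single bond. The reacting atoms C3, C5, N9, C7, Ha and Hb form a ring of six atoms at the transition state.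

Now the forecaster's line of thought. It reasoned that in an all-carbon diene the hydrogen molecule would have to be stretched strongly while the carbon ends had only begun to bond. The forecaster thought the nitrogen would ease this somewhat. It reasoned that C3 would be electron-rich and C7 electron-poor. The forecaster expected Hb to move toward C3 with proton character and Ha to move toward C7 with hydride character. It expected a barrier somewhat below the all-carbon case. The forecaster expected a central transition state with Ha-Hb clearly stretched and the new bonds still long. It reasoned that the transfer to C3 would run slightly ahead. The forecaster expected C3-Hb to be the shorter of the two new bonds.

I leave the forecast there and turn to the calculation. One convention comes before any energy: unless something else is named, an energy here is an electronic energy at M06-2X/def2-TZVP on geometries from B3LYP-D3(BJ)/def2-SVP in the gas phase, and a barrier is counted from the separated molecules. A first figure for the climb is a barrier of 26.2 kcal/mol in electronic energy above the separated molecules at B3LYP-D3(BJ)/def2-SVP in the gas phase. The figure I settle on for the climb is a barrier of 31.8 kcal/mol in electronic energy above the separated molecules at M06-2X/def2-TZVP//B3LYP-D3(BJ)/def2-SVP in the gas phase. The blind forecast of 35.0 kcal/mol for the barrier in electronic energy above the separated molecules at M06-2X/def2-TZVP//B3LYP-D3(BJ)/def2-SVP in the gas phase lies 3.2 kcal/mol over the calculated value.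

Now the two partners, one at a time. The electronic distortion energy of partner A at B3LYP-D3(BJ)/def2-SVP in the gas phase, 7.2 kcal/mol, is smaller than that of partner B, 28.6 kcal/mol. Between the partners, once they are in that shape, the calculation finds an electronic interaction energy of -9.7 kcal/mol between the two distorted partners at the transition state at B3LYP-D3(BJ)/def2-SVP in the gas phase.

Then the frontier orbitals of the two partners, in both pairings. The gap from the HOMO of partner A to the LUMO of partner B at B3LYP-D3(BJ)/def2-SVP, 10.9 eV, is larger than the gap from the HOMO of partner B to the LUMO of partner A at B3LYP-D3(BJ)/def2-SVP, 8.3 eV.

I fix one more convention here: by bond order is meant the Wiberg bond order in the IAO basis, by charge the IAO charge, at B3LYP-D3(BJ)/def2-SVP. The charge on each partner is my next stop. Partner A has given up 0.04 e of charge at the transition state, and partner B has taken up 0.04 e of charge at the transition state.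

Now the geometry, beginning with the bond that breaks. The hydrogen molecule starts with Ha-Hb at 0.76 Å at the reactant end of the path. The optimised saddle point has Ha-Hb at 0.92 Å at the transition state. The forecast of 1.05 Å for Ha-Hb is 0.13 Å longer than the calculated value.

On to the new bond at the methylene end. The saddle point has C3-Hb at 1.63 Å. For that distance, the forecast of 1.48 Å for C3-Hb is 0.15 Å shorter than the calculated value.

I look at both new bonds next. C3-Hb at the transition state, 1.63 Å, and C7-Ha, 1.65 Å, are about the same. At the close of the path they stand with C3-Hb at 1.10 Å at the product end of the path and C7-Ha at 1.11 Å.

Bond orders come next, to say how far each bond has come. The three reacting bonds stand with a bond order of 0.32 for C3-Hb at the transition state, a bond order of 0.31 for C7-Ha and a bond order of 0.59 for Ha-Hb. The heavy-atom chain has a bond order of 1.49 for C7-N9, a bond order of 1.43 for C5-N9 and a bond order of 1.48 for C3-C5.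

I want the two new bonds side by side along the path. Along the path C3-Hb and C7-Ha change together. The calculation assigns a synchronicity of 0.94 at the transition state. Now the progress of each bond. C3-Hb has made 34% of its change in bond order at the transition state, C7-Ha has made 33% of its change in bond order, and Ha-Hb has made 40% of its change in bond order. On average the three forming and breaking bonds stand at 36% of their change in bond order. The path runs in one stage. On the position of the saddle point along that path, the blind forecast that the transition state would be central does not hold: the saddle point is early.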